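What can be read off the drawing before any number is asked for? The reactant `[H]/N=[CH:6]/[NH:4]C[C:3](=O)[OH:8]` carries a carboxylic acid group at one side and an amidine-type unit at the other, with one methylene carbon between them. N4 is the amine nitrogen: it is bonded to that methylene carbon and to C6, the carbon that also holds the imine nitrogen. C3 is the carboxyl carbon, bearing a carbonyl oxygen and the hydroxyl oxygen O8. The products are `O=[C:3]1C[NH:4]1`, a ring of three atoms, and `[H]/N=[CH:6]/[OH:8]`.

Which bonds have to change? N4-C3 forms and closes the small ring. C6-O8 forms as well. C3-O8 breaks, and N4-C6 breaks. The four reacting atoms make a ring of four atoms at the transition state.

What would one say from the structures alone? The forecaster reasoned that the product side would be costly on both counts. It thought the small ring with its acyl carbon would be poor in energy, and that N4 would give up its conjugation with C6. The forecaster argued that the hydroxyl oxygen could only depart from C3 while bonding to C6, so it expected a tightly coupled step with a high barrier. For the geometry, the forecaster held that the imine carbon should accept the incoming oxygen readily, so that the new bond to O8 should already be short. The forecaster thought that leftover conjugation would keep the bond from N4 to C6 only moderately stretched. By change in bond order, it expected the forming bond at C6 to be further along than the breaking one.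

How long are the four bonds at the saddle point? The calculation gives N4-C3 at 1.54 Å and C6-O8 at 1.62 Å and C3-O8 at 2.04 Å and N4-C6 at 1.61 Å at the transition state. For the new bond at C6, the forecast of 1.68 Å for C6-O8 came out 0.06 Å too long, which counts as a hit. For the bond that C6 gives up, the forecast of 1.52 Å for N4-C6 came out 0.09 Å too short, which counts as a hit.

Lengths of unlike bonds are hard to set against each other. What is needed is a common measure: bond orders are Wiberg bond orders in the IAO basis and charges are IAO charges, at B3LYP-D3(BJ)/def2-SVP on the data set's geometries. On that measure the calculation gives a C3-O8 bond order of 0.27 at the transition state, and C3-O8 stands at 76% of its change in bond order. Its partner at the same oxygen comes next: C6-O8 stands at 56% of its change in bond order, and at the transition state, C3-O8 is further along than C6-O8. For the two bonds at N4: N4-C3 stands at 62% of its change in bond order at the transition state, and N4-C6 stands at 40% of its change in bond order. Set against the other breaking bond, C3-O8 is further along than N4-C6 at the transition state. On the pair that was ranked in advance: the blind forecast that C6-O8 would be further along than N4-C6 at the transition state has the numbers leaning in its favour: they put C6-O8 ahead, though not by enough on every measure for a firm call.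

Where does the saddle point stand between the two sides? The calculation has it that on average the four forming and breaking bonds stand at 59% of their change in bond order at the transition state, and the saddle point is central.

Does the oxygen carry charge while it sits between two carbons? The calculation gives O8 with a charge of -0.57 e at the transition state and C3 with a charge of 0.49 e.

Only now the energies, and one has to know what they refer to: the level is B3LYP-D3/TZVP in the gas phase and the energies are given in electronic energy, unless something else is named; a barrier is counted from the reactant as the data set optimised it on its own. The energies are the RGD1 data set's own, at B3LYP-D3/TZVP; the set assigned the saddle point to this reaction with a trained classifier and reports no path followed from it at a DFT level; bond orders and charges are ours, at B3LYP-D3(BJ)/def2-SVP on the data set's geometries.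

How high is the climb? The calculation gives a barrier of 100.7 kcal/mol in electronic energy at B3LYP-D3/TZVP in the gas phase (above the reactant as the data set optimised it on its own). On that height, the blind forecast of 52.0 kcal/mol for the barrier in electronic energy at B3LYP-D3/TZVP in the gas phase (above the reactant as the data set optimised it on its own) came out 48.7 kcal/mol too low.

How do the two sides compare? The calculation gives a reaction energy of 55.8 kcal/mol in electronic energy at B3LYP-D3/TZVP in the gas phase (between the molecules of the two sides, each as the data set optimised it on its own). What remains to be asked is the way back, for which the calculation gives a reverse barrier of 44.9 kcal/mol in electronic energy at B3LYP-D3/TZVP in the gas phase (above the separate products, each as the data set optimised it on its own).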